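Before any energy, what does the drawing itself show? The reaction is `C[N-:3][N+:5]#[C:8]c1ccccc1.CS[C:1]#[CH:7]>>CS[c:1]1[n:3](C)[n:5][c:8](-c2ccccc2)[cH:7]1`. The molecule `C[N-:3][N+:5]#[C:8]c1ccccc1` carries a methyl group on N3 and a phenyl group on C8, while the alkyne `[CH:7]#[C:1]SC` carries a methylthio group on C1 and a hydrogen on C7. Two bonds form, C8-C7 and N3-C1, and a ring of five atoms closes in the pyrazole `CSc1cc(-c2ccccc2)nn1C`. The second member is `C[N-:3][N+:5]#[C:8]c1ccccc1.C[C:1]#[CH:7]>>C[n:3]1[n:5][c:8](-c2ccccc2)[cH:7][c:1]1C`, with a methyl group on C1 in place of the methylthio group. The varied group therefore stands directly on an atom that gains a bond.

What would one expect from the structures alone? The forecaster reasoned that a methyl group on the alkyne would be a weak perturbation. The forecaster argued that a methylthio group would narrow the frontier orbital gap in both directions. The forecaster reasoned that sulfur would polarise the alkyne and make C7 more nucleophilic and C1 more electrophilic. The forecaster expected this polarisation to suit attack of N3 at C1 and of C8 at C7. It thought that extra stabilisation of the complex of the two partners might erode part of that gain. The forecaster expected the methylthio member to have the lower barrier, and it guessed a size for the gap.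

Unless the sentence names something else, read every energy as electronic energy at ωB97M-V/def2-TZVP on geometries from B3LYP-D3(BJ)/def2-SVP in the gas phase and every barrier as measured from the complex of the two partners. On the order of the two members, the blind forecast that the methylthio member would have the lower barrier holds: the barrier in electronic energy above the complex of the two partners at ωB97M-V/def2-TZVP//B3LYP-D3(BJ)/def2-SVP in the gas phase for the methylthio member, 9.5 kcal/mol, is lower than that for the methyl member, 13.5 kcal/mol. The blind forecast of 2.5 kcal/mol for the gap by which the methylthio member would lie below the other, both barriers taken in electronic energy above the complex of the two partners at ωB97M-V/def2-TZVP//B3LYP-D3(BJ)/def2-SVP in the gas phase, came out 1.5 kcal/mol too small, which counts as a hit. Stated from one member to the other, the barrier in electronic energy above the complex of the two partners at ωB97M-V/def2-TZVP//B3LYP-D3(BJ)/def2-SVP in the gas phase of the methylthio member lies 4.0 kcal/mol below that of the methyl member.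

A sceptic also wants these two barriers at the level used for the geometries. The methyl member has a barrier for the methyl member of 11.7 kcal/mol in electronic energy above the complex of the two partners at B3LYP-D3(BJ)/def2-SVP in the gas phase. The methylthio member has a barrier for the methylthio member of 7.8 kcal/mol in electronic energy above the complex of the two partners at B3LYP-D3(BJ)/def2-SVP in the gas phase.

What has to be known next is how each transition state is built. C1 bears the varied group. The bond to ask about next is N3-C1. How long is it in each member? N3-C1 at the transition state of the methyl member, 2.51 Å, is shorter than that bond at the transition state of the methylthio member, 2.57 Å. What of C8-C7, the other bond that forms? The optimised structures have C8-C7 at 2.31 Å and N3-C1 at 2.51 Å at the transition state of the methyl member, beside C8-C7 at 2.29 Å and N3-C1 at 2.57 Å at the transition state of the methylthio member.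

Distances alone leave a question open, and one definition is needed to ask it: by bond order is meant the Wiberg bond order in the IAO basis, at B3LYP-D3(BJ)/def2-SVP. How far has each bond come? The two members are about the same in the C8-C7 distance, the share of its change in bond order that C8-C7 has made and the share of its change in bond order that N3-C1 has made, all at the transition state. Where on the path do the two saddle points stand? The transition state is early in both members. And where does each step end? The reaction energy in electronic energy between the minima at the two ends of the path at ωB97M-V/def2-TZVP//B3LYP-D3(BJ)/def2-SVP in the gas phase for the methylthio member, -110.6 kcal/mol, is lower than that for the methyl member, -108.9 kcal/mol.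

Does the N3-C1 distance at the transition state go with the barrier in this pair?

In this pair the lower barrier in electronic energy above the complex of the two partners at ωB97M-V/def2-TZVP//B3LYP-D3(BJ)/def2-SVP in the gas phase goes with the longer N3-C1 distance at the transition state.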